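Study note on one step, the structures the forecaster saw: `c1cc(C2CC2)[n:9][c:6]([N:7]=[N+:1]=[N-:4])c1>>c1cc(C2CC2)[n:9]2[n:4][n:1][n:7][c:6]2c1`.

As drawn, from left to right, this step is an azide-tetrazole ring closure.

The forecaster pictured the azide on C6 swinging round toward the ring nitrogen N9. It reasoned that the lone pair on N9 should attack the terminal azide nitrogen N4.

What the drawing itself gives me: N9 sits in the six-membered ring, C6 is its neighbour and carries the chain N7, N1, N4, and the cyclopropyl group stands on the other carbon next to N9. In the drawn azide, N1 formally carries the positive charge and N4 the negative one. N9-N4 is the one new bond, and it closes a five-membered ring of N9, N4, N1, N7 and C6. The six-membered ring is there on both sides, fused to the new ring through N9 and C6.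

The forecaster judged the bending of the linear azide to be the main cost. The forecaster expected the cyclopropyl group to leave the approach open and to lower the barrier slightly. The forecaster argued that the gain from the new ring should ease the barrier as well. For the transition state it pictured a new bond still short of its final length, with the azide already bent. It concluded that the transition state should be central.

Now the calculation. The saddle point carries a single imaginary frequency of 280i cm-1. At that point the optimised structure has N9-N4 at 1.98 Å at the transition state. The forecast of 2.05 Å for N9-N4 was 0.07 Å too long, which counts as a hit. For scale, the closed ring has N9-N4 at 1.36 Å at the product end of the path.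

Next, how high is the climb? Barriers are counted from the reactant at its lowest located minimum; unless something else is named they are given in electronic energy, in the gas phase, at ωB97M-V/def2-TZVP//B3LYP-D3(BJ)/def2-SVP. The step costs a barrier in electronic energy above the reactant at its lowest located minimum at ωB97M-V/def2-TZVP//B3LYP-D3(BJ)/def2-SVP in the gas phase that comes to 19.9 kcal/mol. The blind forecast of 23.0 kcal/mol for the barrier in electronic energy above the reactant at its lowest located minimum at ωB97M-V/def2-TZVP//B3LYP-D3(BJ)/def2-SVP in the gas phase was 3.1 kcal/mol too high. The balance between the two sides comes to a reaction energy of -3.0 kcal/mol in electronic energy between the separate, relaxed molecules of the two sides at ωB97M-V/def2-TZVP//B3LYP-D3(BJ)/def2-SVP in the gas phase.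

Then the electrons. The bond orders are of Wiberg's kind, in the IAO basis and the charges are IAO charges, at B3LYP-D3(BJ)/def2-SVP. The ring nitrogen N9 carries a charge of -0.34 e on N9 at the reactant end of the path and a charge of -0.20 e on N9 at the transition state. The terminal nitrogen N4 has a charge of -0.14 e on N4 at the reactant end of the path and a charge of -0.10 e on N4 at the transition state.

As for the course of the step, along the path the bonds change in one stage. How far have the bonds come at the saddle point? The new bond stands at an N9-N4 bond order of 0.46 at the transition state, and N9-N4 has made 38% of its change in bond order. The other two changing bonds show a C6-N7 bond order of 1.17 and an N1-N4 bond order of 2.06. The blind forecast that the transition state would be central does not hold: the transition state is early.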